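Question: for the rearrangement `CC[C@H:3]([CH:5]=[CH2:2])[O:8][C:9](N(C)C)=[CH2:6]>>CC/[CH:3]=[CH:5]/[CH2:2][CH2:6][C:9](N(C)C)=[O:8]`, how high is the barrier, and how does the number depend on the kind of energy in which it is quoted?

Start from the structures as drawn. In `CC[C@H:3]([CH:5]=[CH2:2])[O:8][C:9](N(C)C)=[CH2:6]`, C3 carries an ethyl group, the vinyl group made of C5 and C2, and the oxygen O8. O8 is bonded to C9, which bears a dimethylamino group and the methylene end C6. To reach `CC/[CH:3]=[CH:5]/[CH2:2][CH2:6][C:9](N(C)C)=[O:8]`, C6-C2 forms and O8-C3 breaks. C9-O8 rises to a double bond, as does C3-C5. C6-C9 drops to a single bond, and so does C5-C2. At the transition state the reacting atoms form a ring of six atoms, a chair.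

The forecaster reasoned that the dimethylamino group on C9 should push electron density into the neighbouring double bond and make C6 nucleophilic. It reasoned that the barrier should therefore lie below that of a plain allyl vinyl ether. For the reaction energy, the forecaster argued that trading a carbon-carbon double bond and a carbon-oxygen single bond for a carbonyl group and a carbon-carbon single bond should release energy. It expected the stabilisation of the new amide to add to that release.

A convention is needed now: unless something else is named, an energy here is an electronic energy at ωB97M-V/def2-TZVP on geometries from B3LYP-D3(BJ)/def2-SVP in the gas phase, and a barrier is counted from the reactant at its lowest located minimum. The saddle point stands at a barrier in electronic energy above the reactant at its lowest located minimum at ωB97M-V/def2-TZVP//B3LYP-D3(BJ)/def2-SVP in the gas phase that comes to 24.3 kcal/mol. The blind forecast of 23.0 kcal/mol for the barrier in electronic energy above the reactant at its lowest located minimum at ωB97M-V/def2-TZVP//B3LYP-D3(BJ)/def2-SVP in the gas phase was 1.3 kcal/mol too low, which counts as a hit. On the energy of the step as a whole, the blind forecast of -25.0 kcal/mol for the reaction energy in electronic energy between the separate, relaxed molecules of the two sides at ωB97M-V/def2-TZVP//B3LYP-D3(BJ)/def2-SVP in the gas phase was 6.8 kcal/mol too high.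

Now change the kind of energy, one term at a time. With the vibrational ground state included, going from electronic energy to electronic energy with zero-point energy at B3LYP-D3(BJ)/def2-SVP in the gas phase moves the barrier, counted from the reactant at its lowest located minimum, by 0.9 kcal/mol, which counts as about the same. Adding the thermal terms, going from electronic energy to enthalpy at B3LYP-D3(BJ)/def2-SVP in the gas phase lowers the barrier, counted from the reactant at its lowest located minimum, by 1.4 kcal/mol. With the entropy term, the calculation arrives at a barrier in free energy (harmonic, 1 atm) above the reactant at its lowest located minimum at ωB97M-V/def2-TZVP//B3LYP-D3(BJ)/def2-SVP in the gas phase that comes to 24.4 kcal/mol.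

The treatment of low modes after Grimme gives each vibration an entropy between that of a harmonic oscillator and that of a free rotor, closer to the rotor the softer the vibration is, while zero-point energy and enthalpy stay harmonic. Treated this way, the same saddle point has a barrier in free energy (low modes after Grimme, 1 atm) above the reactant at its lowest located minimum at ωB97M-V/def2-TZVP//B3LYP-D3(BJ)/def2-SVP in the gas phase that comes to 24.0 kcal/mol.

The standard state remains. In the harmonic treatment, the other standard state leaves a barrier in free energy (harmonic, 1 M) above the reactant at its lowest located minimum at ωB97M-V/def2-TZVP//B3LYP-D3(BJ)/def2-SVP in the gas phase that comes to 24.4 kcal/mol.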